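Let's begin at the reactant end of the path, before any bond has started to change, with the reaction as drawn: `COC(=O)c1ccc([C@H:7]2[CH:2]=[CH:8][CH2:9][O:1][S@@:4]2=O)cc1>>COC(=O)c1ccc(/[CH:7]=[CH:2]\[CH:8]=[CH2:9])cc1.O=[S:4]=[O:1]`.

Read the left side with me. You have a six-membered ring built from C7, C2, C8, C9, O1 and S4. C7 carries the aryl ring, and that aryl ring holds the methyl ester group at its para position. C7 is also bonded to the sulfur S4. S4 is joined to the ring oxygen O1 and carries a second oxygen outside the ring, drawn with a double bond. O1 is joined to the methylene carbon C9. C2 and C8 share the carbon-carbon double bond of the ring.

The step drawn here, read from left to right, is a retro-hetero-Diels-Alder loss of sulfur dioxide from a sultine to a diene.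

Now compare the two sides of the drawing. Two bonds break, C7-S4 and C9-O1, and that opens the ring and sets the sulfur free with both of its oxygens. Four further changes are on the drawing. C7-C2 rises to a double bond, and so does C8-C9, while C2-C8 drops to a single bond. O1-S4 rises to a double bond as well. You will see that the aryl ring stays on C7 on the right side, and that the ester group stays where it was.

You need two conventions before we move along the path. Unless something else is named, an energy here is an electronic energy at B3LYP-D3(BJ)/def2-SVP in the gas phase, and a barrier is counted from the minimum at the reactant end of the path. Also, the bond orders are of Wiberg's kind, in the IAO basis.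

Take C7-S4 and C9-O1 now: at 24% of the stretch of the path in which the bonds change the electronic energy at B3LYP-D3(BJ)/def2-SVP in the gas phase is 9.4 kcal/mol above the minimum at the reactant end of the path, with C7-S4 at 2.16 Å (bond order 0.61), C9-O1 at 1.47 Å (0.89). Along the path the bonds change in one stage.

Where does the transition state lie? The transition state comes at 54% of the stretch of the path in which the bonds change, and judged by how far the bond changes have come, the transition state is central.

And what do C7-S4 and C9-O1 look like at that point? At 54% of the stretch of the path in which the bonds change the electronic energy at B3LYP-D3(BJ)/def2-SVP in the gas phase is 22.4 kcal/mol above the minimum at the reactant end of the path, with C7-S4 at 2.40 Å (bond order 0.33), C9-O1 at 1.91 Å (0.44).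

How high does that saddle point stand? The calculation gives a barrier of 22.4 kcal/mol in electronic energy above the minimum at the reactant end of the path at B3LYP-D3(BJ)/def2-SVP in the gas phase. Beside it stands a barrier of 28.5 kcal/mol in electronic energy above the minimum at the reactant end of the path at ωB97M-V/def2-TZVP//B3LYP-D3(BJ)/def2-SVP in the gas phase.

Beyond the saddle point, keep your eye on C7-S4 and C9-O1: at 98% of the stretch of the path in which the bonds change the electronic energy at B3LYP-D3(BJ)/def2-SVP in the gas phase is 12.9 kcal/mol above the minimum at the reactant end of the path, with C7-S4 at 2.74 Å (bond order 0.08), C9-O1 at 2.59 Å (0.05). The point at 98% of that stretch is not the path's end: its energy stands 3.2 kcal/mol above the minimum at the product end of the path. The step has a reaction energy in electronic energy between the minima at the two ends of the path at B3LYP-D3(BJ)/def2-SVP in the gas phase that comes to 9.7 kcal/mol.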